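The reaction `C[C:6]1=[CH:3][CH:1]=[C:4](c2ccc(Br)cc2)[CH2:9][S:2](=O)(=O)[CH2:8]1>>C[C:6](/[CH:3]=[CH:1]\[C:4](c1ccc(Br)cc1)=[CH2:9])=[CH2:8].O=[S:2]=O` makes no link between atoms that were apart and breaks two bonds, C9-S2 and C8-S2, the two that tie sulfur into its ring. As drawn, from left to right, this step is a cheletropic loss of sulfur dioxide from a 2,7-dihydrothiepine 1,1-dioxide to a hexa-1,3,5-triene whose middle double bond is cis along the chain. The reactant `C[C:6]1=[CH:3][CH:1]=[C:4](c2ccc(Br)cc2)[CH2:9][S:2](=O)(=O)[CH2:8]1` is a seven-membered ring of six carbons and one sulfur, read round as S2, C8, C6, C3, C1, C4, C9. S2 is the sulfone sulfur, doubly bonded to two oxygens, with the methylene carbons C8 and C9 on its two sides. Between these methylene carbons lies a stretch of four carbons, drawn with the double bonds C3-C6 and C4-C1 joined through the single bond C1-C3. C6 bears a methyl group and is bonded to C8. C4 bears a phenyl ring with bromine para to the point of attachment and is bonded to C9. C3 and C1 each carry one hydrogen. The carbons that lose sulfur, C8 and C9, carry hydrogens alone beyond their ring bonds, and the substituents stand one bond away from them, on C6 and C4. With S2 gone from the chain, the ring is open: C9-C4, C1-C3 and C6-C8 each rise to a double bond, and C4-C1 and C3-C6 each drop to a single bond. C8 and C9 are now the methylene ends of the triene `C=C(C)/C=C\C(=C)c1ccc(Br)cc1`, and S2 bears its two oxygens and no carbon in `O=S=O`. The geometries come from B3LYP-D3(BJ)/def2-SVP; the barriers, electronic energies in the gas phase, count from the reactant at its lowest located minimum. From M06-2X/def2-TZVP to ωB97M-V/def2-TZVP this step's barrier goes from 37.0 kcal/mol to 39.7 kcal/mol: by +2.7 kcal/mol. Over 109 steps of the class, computed alike, that change has a median of +2.7 kcal/mol; its middle eight tenths run from +2.5 kcal/mol to +3.0 kcal/mol: this step lies inside that span. For a next step of this class computed alike, add the class's median to its barrier at M06-2X/def2-TZVP and allow 0.3 kcal/mol either way for the barrier at ωB97M-V/def2-TZVP: eight of ten or more of the counted steps lay inside. Taken as it is, this step's barrier at M06-2X/def2-TZVP misses the one at ωB97M-V/def2-TZVP by 2.7 kcal/mol; adding the median gives 39.7 kcal/mol and leaves 0.0 kcal/mol: within the allowance. This step is itself among the 109 steps counted.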